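`C[C:2]#[N+:4][O-:1].COC[C:8]#[N:5]`

The ring of atoms in which the bonds change has five members, C2, N4, O1, C8 and N5, and it comes from two small molecules: `C[C:2]#[N+:4][O-:1].COC[C:8]#[N:5]>>COC[c:8]1[o:1][n:4][c:2](C)[n:5]1`. In one molecule, C2 carries a methyl group and is triple-bonded to N4; N4 bears a formal plus charge and is singly bonded to O1, which bears a formal minus charge. The other molecule has a cyano group, C8 triple-bonded to N5, on a methylene carbon, and that methylene carbon carries a methoxy group, with the ether oxygen one carbon away from C8. Two bonds form: C2-N5 joins the methyl-bearing carbon to the nitrogen of the cyano group, and O1-C8 joins the oxygen to the cyano carbon. In the same step C2-N4 drops to a double bond, and N5-C8 drops to a double bond. The product is a neutral ring of five atoms, with O1 now bonded to N4 and C8, and N5 bonded to C2 and C8; the formal charges on N4 and O1 are gone.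

We have computed 33 reactions of this reaction's class ourselves and counted them into a card (a summary in numbers, counted over reactions of one class); as drawn, each of them is a 1,3-dipolar cycloaddition of a nitrile oxide to a nitrile; these reactions all pair a nitrile oxide with a nitrile whose cyano group stands on a saturated carbon or an aromatic ring, a cyanoformate ester, a carbamoyl cyanide, a sulfonyl cyanide, or an N,N-disubstituted cyanamide; their size: 8 to 11 non-hydrogen atoms in all. Measured from the separated molecules, every barrier here is an electronic energy at ωB97M-V/def2-TZVP//B3LYP-D3(BJ)/def2-SVP in the gas phase. The card's median barrier is 10.7 kcal/mol, and eight of ten of its barriers lie between 8.6 kcal/mol and 14.1 kcal/mol. With each member left out in turn, the median of the others misses its barrier by 1.8 kcal/mol on the mean and comes within two kcal/mol for 61% of them. This reaction's own estimate, made without it, is 10.7 kcal/mol. This reaction's calculated barrier is 11.2 kcal/mol. Held against the range that eight in ten of the card's barriers fill, this barrier lies inside it. Estimate and calculation lie 0.5 kcal/mol apart, the estimate too low; on the mean the card errs by 1.8 kcal/mol, so this miss is the smaller. At the saddle point, for C2-N5 the card's middle eight tenths run from 1.97 Å to 2.09 Å, the card's estimate is 2.03 Å, the calculated length 2.04 Å; for O1-C8 the card's middle eight tenths run from 2.19 Å to 2.51 Å, the card's estimate is 2.29 Å, the calculated length 2.19 Å.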